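As drawn, the reaction is `CO/[CH:3]=[CH:9]/[CH:6]=[CH:4]/COC/[CH:1]=[CH:8]/C(F)(F)F>>CO[C@H:3]1[CH:9]=[CH:6][C@H:4]2COC[C@H:1]2[C@@H:8]1C(F)(F)F`. A methoxy group sits on C3, at one end of the carbon chain C3, C9, C6, C4. A trifluoromethyl group sits on C8, and C8 is doubly bonded to C1. C4 and C1 each carry a methylene group, and one oxygen atom joins these two methylene groups, so both reacting parts belong to one molecule. As drawn, from left to right, this step is an intramolecular Diels-Alder reaction. The bonds that form are C3-C8 and C4-C1. In the same step C9-C6 rises to a double bond, while C3-C9, C6-C4 and C8-C1 each drop to a single bond. The product as drawn has a six-membered ring of carbon atoms fused to a five-membered ring that contains the oxygen atom. The saddle point for this step is cis.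

How high is the barrier at that saddle point, and what does each quoted height count? One saddle point can carry several numbers, so the kind of energy and the zero both need naming. In this discussion, what follows is electronic energy at ωB97M-V/def2-TZVP on geometries from B3LYP-D3(BJ)/def2-SVP in the gas phase wherever nothing else is named, with each barrier counted from the reactant at its lowest located minimum. On this basis the calculation gives a barrier in electronic energy above the reactant at its lowest located minimum at ωB97M-V/def2-TZVP//B3LYP-D3(BJ)/def2-SVP in the gas phase that comes to 26.5 kcal/mol.

Zero-point energy is the next term to consider, and with it the step has a barrier in electronic energy with zero-point energy above the reactant at its lowest located minimum at ωB97M-V/def2-TZVP//B3LYP-D3(BJ)/def2-SVP in the gas phase that comes to 27.1 kcal/mol. Going from electronic energy to electronic energy with zero-point energy at B3LYP-D3(BJ)/def2-SVP in the gas phase moves the barrier, counted from the reactant at its lowest located minimum, by 0.6 kcal/mol, which counts as about the same. The step in enthalpy has a barrier in enthalpy above the reactant at its lowest located minimum at ωB97M-V/def2-TZVP//B3LYP-D3(BJ)/def2-SVP in the gas phase that comes to 25.8 kcal/mol. Going from electronic energy to enthalpy at B3LYP-D3(BJ)/def2-SVP in the gas phase moves the barrier, counted from the reactant at its lowest located minimum, by 0.7 kcal/mol, which counts as about the same.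

What of the free energy? The step here has a barrier in free energy (harmonic, 1 atm) above the reactant at its lowest located minimum at ωB97M-V/def2-TZVP//B3LYP-D3(BJ)/def2-SVP in the gas phase that comes to 31.0 kcal/mol. Going from electronic energy to free energy (harmonic, 1 atm) at B3LYP-D3(BJ)/def2-SVP in the gas phase raises the barrier, counted from the reactant at its lowest located minimum, by 4.5 kcal/mol. The treatment of low modes is the next choice, and it brings a barrier in free energy (low modes after Grimme, 1 atm) above the reactant at its lowest located minimum at ωB97M-V/def2-TZVP//B3LYP-D3(BJ)/def2-SVP in the gas phase that comes to 29.5 kcal/mol. Going from electronic energy to free energy (low modes after Grimme, 1 atm) at B3LYP-D3(BJ)/def2-SVP in the gas phase raises the barrier, counted from the reactant at its lowest located minimum, by 3.0 kcal/mol.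

The standard state remains to be chosen. The standard state is the reference concentration of a dissolved species at which its free energy is quoted. On the concentration scale, the harmonic treatment gives a barrier in free energy (harmonic, 1 M) above the reactant at its lowest located minimum at ωB97M-V/def2-TZVP//B3LYP-D3(BJ)/def2-SVP in the gas phase that comes to 31.0 kcal/mol. The low-mode treatment on that scale gives a barrier in free energy (low modes after Grimme, 1 M) above the reactant at its lowest located minimum at ωB97M-V/def2-TZVP//B3LYP-D3(BJ)/def2-SVP in the gas phase that comes to 29.5 kcal/mol.

From where is the count made? Every barrier so far starts from the reactant at its lowest located minimum. The minimum at the reactant end of the path is a starting point of its own, and in electronic energy the step then has a barrier in electronic energy above the minimum at the reactant end of the path at ωB97M-V/def2-TZVP//B3LYP-D3(BJ)/def2-SVP in the gas phase that comes to 22.4 kcal/mol.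

Where does the step lead? The step has a reaction energy of -37.3 kcal/mol in electronic energy between the minima at the two ends of the path at ωB97M-V/def2-TZVP//B3LYP-D3(BJ)/def2-SVP in the gas phase. It shows a reaction energy of -32.2 kcal/mol in electronic energy between the minima at the two ends of the path at B3LYP-D3(BJ)/def2-SVP in the gas phase.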